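Question: in the step `O=c1o[cH:7][cH:3][cH:4][c:9]1Cl.CS[C:6]#[CH:1]>>CS[C:6]1=[CH:1][C@:9]2(Cl)C(=O)O[C@H:7]1[CH:3]=[CH:4]2`, which bonds are new on the product side, which are gone, and what stands at the reacting atoms?

On the pyrone `O=c1o[cH:7][cH:3][cH:4][c:9]1Cl`, C9 carries a chlorine atom and is bonded to the ring's carbonyl carbon, while C7 carries a hydrogen and is bonded to the ring oxygen. On the alkyne `[CH:1]#[C:6]SC`, C6 carries a methylthio group and C1 carries a hydrogen. As drawn, from left to right, this step is a Diels-Alder reaction of a 2-pyrone with an alkyne.

The product `CS[C:6]1=[CH:1][C@@:9]2(Cl)[CH:4]=[CH:3][C@@H:7]1OC2=O` is a bridged bicyclic lactone. Two bonds are new on its side: C9-C1 forms, and C7-C6 forms. No bond breaks in the drawing. C9 is now bonded to the chlorine atom, the carbonyl carbon, C4 and C1, and C7 to its hydrogen, the ring oxygen, C3 and C6. The triple bond C1-C6 drops to a double bond, with the methylthio group on C6 and the hydrogen on C1. C9-C4 drops to a single bond, C3-C7 drops to a single bond, and C4-C3 rises to a double bond. Three two-atom bridges link C9 and C7: C1 with C6, C4 with C3, and the carbonyl carbon with the ring oxygen.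

Electronic energies in the gas phase are used throughout; by reaction energy is meant the difference between the separate, relaxed molecules of the two sides; one set of geometries, optimised at B3LYP-D3(BJ)/def2-SVP, serves both levels. For this step the calculation gives a reaction energy of -38.7 kcal/mol at B3LYP-D3(BJ)/def2-SVP and of -32.0 kcal/mol at B3LYP-D3(BJ)/def2-TZVP; that is a shift of +6.7 kcal/mol. In this class, with 389 steps counted, the median shift is +7.0 kcal/mol and eight of ten fall between +6.3 kcal/mol and +8.0 kcal/mol; this step, one of those counted, lies inside that span. With a further step of this class in hand, its reaction energy at B3LYP-D3(BJ)/def2-SVP plus 7.0 kcal/mol stands for the one at B3LYP-D3(BJ)/def2-TZVP; 1.0 kcal/mol is the margin (how far that span reaches from its median); that margin is on the change of level alone. This step by the rule: -38.7 kcal/mol plus 7.0 kcal/mol comes to -31.7 kcal/mol; at B3LYP-D3(BJ)/def2-TZVP the calculation gives -32.0 kcal/mol, 0.3 kcal/mol away, inside the margin. On the same geometries the more reliable ωB97M-V/def2-TZVP gives this step a reaction energy of -41.0 kcal/mol.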